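`C/[CH:9]=[N:3]/[H].[H]/[N:2]=[N:8]\N`

Question: how high is the barrier for the transfer of H9 and H3 in `C/[CH:9]=[N:3]/[H].[H]/[N:2]=[N:8]\N>>C[C:9]#[N:3].N[NH:8][NH2:2]`, and what does the transition state look like?

The forecaster could see the drawn structures, the bonds that change, the level and the medium. It could see no energy, no length and no bond order of the calculation. To name the molecules, partner A is `[H]/[N:3]=[CH:9]/C`, which bears N3, H3, H9 and C9, and partner B is `[H]/[N:2]=[N:8]\N`, which bears N2 and N8. The drawings show this. C9-H9 breaks and N3-H3 breaks on the side of the imine. N8-H9 forms and N2-H3 forms on the side of the nitrogen-nitrogen double bond. The products are `CC#N` and `NNN`. The reacting atoms form a ring of six atoms at the transition state.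

The forecaster reasoned that both hydrogens would travel in one cyclic exchange. It thought that the amino group on N8 should make that nitrogen a reluctant receiver of a hydrogen. The forecaster judged the carbon-hydrogen bond to be a strong one, so the motion of H9 was expected to be the demanding part of the transfer. The forecaster assumed that taking hydrogen from the imine would cost energy, and that adding it to the acceptor would give back a comparable amount. The forecaster concluded that the two sides should lie close in energy, and that the barrier should be of the size usual for such exchanges of two hydrogens. For H9 the forecaster pictured a hydrogen midway in flight, with C9-H9 expected to be stretched but still intact and N8-H9 expected to be at a like distance. The forecaster inferred that a transition state between two sides of like energy should be a central one.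

Now the calculation, beginning with the geometry of the saddle point. It is marked by a single imaginary frequency of 1002i cm-1. The bond that H9 leaves starts as C9-H9 at 1.11 Å at the reactant end of the path, and the optimised saddle point has C9-H9 at 1.28 Å at the transition state. On this length, the forecast of 1.38 Å for C9-H9 came out 0.10 Å too long, which counts as a hit. The bond that H9 makes is found as N8-H9 at 1.41 Å, on its way to N8-H9 at 1.02 Å at the product end of the path. The blind forecast of 1.32 Å for N8-H9 at the transition state came out 0.09 Å too short, which counts as a hit. The other hydrogen, H3, sits with N3-H3 at 1.54 Å and N2-H3 at 1.11 Å.

The next question is how far each bond has come. A convention is needed here: by bond order is meant the Wiberg bond order in the IAO basis, by charge the IAO charge, at B3LYP-D3(BJ)/def2-SVP. For the pair of bonds at H9, C9-H9 has covered 44% of the way to its product bond order at the transition state, and N8-H9 has covered 43% of the way to its product bond order. For the pair at H3, N3-H3 has covered 72% of the way to its product bond order, and N2-H3 has covered 71% of the way to its product bond order. Over the whole ring, the four forming and breaking bonds have made 58% of their change in bond order on average. Regarding the place of the saddle point along the path, the blind forecast that the transition state would be central holds: this is a central transition state.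

What remains is the energy. Its convention is as follows: unless something else is named, an energy here is an electronic energy at M06-2X/def2-TZVP on geometries from B3LYP-D3(BJ)/def2-SVP in the gas phase, and a barrier is counted from the separated molecules. The two sides of the reaction are separated by a reaction energy in electronic energy between the separate, relaxed molecules of the two sides at M06-2X/def2-TZVP//B3LYP-D3(BJ)/def2-SVP in the gas phase that comes to -7.4 kcal/mol. At this level, the reaction runs further downhill than the forecaster's guess of two sides close in energy suggested. The climb to the saddle point comes out as a barrier of 33.1 kcal/mol in electronic energy above the separated molecules at B3LYP-D3(BJ)/def2-SVP in the gas phase. A second functional yields a barrier of 44.1 kcal/mol in electronic energy above the separated molecules at ωB97M-V/def2-TZVP//B3LYP-D3(BJ)/def2-SVP in the gas phase. The value to be judged is a barrier of 42.5 kcal/mol in electronic energy above the separated molecules at M06-2X/def2-TZVP//B3LYP-D3(BJ)/def2-SVP in the gas phase. Against it, the blind forecast of 35.0 kcal/mol for the barrier in electronic energy above the separated molecules at M06-2X/def2-TZVP//B3LYP-D3(BJ)/def2-SVP in the gas phase came out 7.5 kcal/mol too low.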